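What could the forecaster see, and what was hidden from it? It saw the two reactants, `C[C:1]#[N:6]` and `N=[C:7](N)[NH2:8]`, and the single product, `[H]/N=[C:7](N)\[C:1](C)=[N:6]/[NH2:8]`. It also had the list of bonds that change. It saw no energy, no length and no bond order from any calculation.

What do the drawn structures themselves say? C1-C7 forms and N6-N8 forms, while C7-N8 breaks. The four reacting atoms C1, C7, N8 and N6 make a ring of four atoms at the saddle point. In the product the amino nitrogen N8 is bonded to N6, and C7 is bonded to C1.

How did the forecaster get from there to a barrier? The forecaster reasoned that a four-centre shift of an amino group should be costly. It reasoned that the nitrile triple bond would resist bending and that the guanidine carbon would be a poor nucleophile in its neutral form. The forecaster thought the migrating nitrogen would have to detach partly from one atom while only weakly bound to the other. It expected poor orbital overlap in the cyclic arrangement to add to the cost. The forecaster judged that the remaining amino and imino groups on the guanidine carbon would help somewhat by supporting positive character there, and that the methyl group would slightly disfavour attack at the nitrile carbon. It concluded that nothing would ease the step decisively, so it expected a costly climb.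

What did it think of the geometry? The forecaster expected the breaking carbon-nitrogen bond to be stretched beyond a single bond and the new nitrogen-nitrogen bond to be long still. The forecaster assumed that product and reactants would be of like stability, so it expected a central transition state.

Which lengths have to be known to test this? The calculation gives lengths of 1.64 Å for C1-C7 and 1.92 Å for N6-N8 and 1.62 Å for C7-N8 at the transition state.

Lengths alone leave open how far each bond has changed, and that needs a definition: bond orders are Wiberg bond orders in the IAO basis and charges are IAO charges, at B3LYP-D3(BJ)/def2-SVP on the data set's geometries. On the new carbon-carbon bond, C1-C7 has made 75% of its change in bond order at the transition state. On the other two, N6-N8 has made 53% of its change in bond order, and C7-N8 has made 35% of its change in bond order. The calculation adds that on average the three forming and breaking bonds stand at 54% of their change in bond order, and it gives a synchronicity of 0.81 at the transition state. The nitrile bond itself shows a C1-N6 bond order of 2.02 at the transition state.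

How high is the saddle point? An energy needs a convention before it means anything: energies are given in electronic energy at B3LYP-D3/TZVP in the gas phase, unless something else is named, and a barrier is counted from the separate reactants, each as the data set optimised it on its own. The RGD1 data set gives the energies, at B3LYP-D3/TZVP; ours, on the set's geometries, are the bond orders and charges, at B3LYP-D3(BJ)/def2-SVP; the set assigned the saddle point to this reaction with a trained classifier, and it reports no path followed from it at a DFT level. With that fixed, the calculation gives a barrier of 90.4 kcal/mol in electronic energy at B3LYP-D3/TZVP in the gas phase (above the separate reactants, each as the data set optimised it on its own). How do the two sides compare? The calculation gives a 19.1 kcal/mol reaction energy in electronic energy at B3LYP-D3/TZVP in the gas phase (between the molecules of the two sides, each as the data set optimised it on its own). At this level the calculation puts the product higher, relative to the separate reactants, than the forecaster's guess of like stability did. For the way back it gives a reverse barrier in electronic energy at B3LYP-D3/TZVP in the gas phase (above the product as the data set optimised it on its own) that comes to 71.3 kcal/mol.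

Now the items one at a time. On the barrier: the blind forecast of 45.0 kcal/mol for the barrier in electronic energy at B3LYP-D3/TZVP in the gas phase (above the separate reactants, each as the data set optimised it on its own) came out 45.4 kcal/mol too low. On the new nitrogen-nitrogen bond: the blind forecast of 1.80 Å for N6-N8 at the transition state came out 0.12 Å too short, which counts as a hit. On the breaking carbon-nitrogen bond: the forecast of 1.85 Å for C7-N8 came out 0.23 Å too long. On the position of the saddle point: the blind forecast that the transition state would be central holds: the transition state is central.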